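Notes to self on the nitrite-to-nitro shift. What the forecaster could see: the two drawn structures, the list of bonds that change, the level and the medium. What it could not see: any number from the calculation.

The structures: the reactant is `O[CH2:9][O:3][N:2]=[O:8]`, the product is `O[CH2:9][N+:2](=[O:8])[O-:3]`, and the whole step is `O[CH2:9][O:3][N:2]=[O:8]>>O[CH2:9][N+:2](=[O:8])[O-:3]`. In the reactant C9 carries a hydroxyl group and is bonded to O3, which is bonded to N2. In the product C9 is bonded to N2. Between the two pictures C9-N2 forms and C9-O3 breaks. C9, O3 and N2 are the reacting atoms, and at the saddle point they make a ring of three atoms.

Now the forecast, in short. The forecaster pictured C9 bridging O3 and N2 in a tight three-centre arrangement. It reasoned that the carbon would have to keep partial bonding to both atoms in a cramped geometry, so the barrier should be high. The forecaster thought the hydroxyl group on C9 would help, because the carbon should take on cationic character that the neighbouring oxygen lone pair could spread out. It expected this help to be limited, since the hydroxyl group should also pull electrons inductively. For the look of the saddle point, the forecaster argued that a symmetric-looking bridge should give a central transition state. On lengths, the forecaster expected both bonds to C9 to be stretched, with the forming one guessed the shorter of the two.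

Next, the geometry from the calculation. The saddle point shows 2.25 Å for C9-N2 and 2.20 Å for C9-O3 at the transition state.

For bond orders and charges I need the convention: the charges are IAO charges and the bond orders are of Wiberg's kind, in the IAO basis, at B3LYP-D3(BJ)/def2-SVP on the data set's geometries. The calculation gives C9-N2 with a bond order of 0.20 at the transition state and C9-O3 with a bond order of 0.22. The two nitrogen-oxygen bonds come out as O3-N2 with a bond order of 1.39 and N2-O8 with a bond order of 1.64. On how far each bond to C9 has come: C9-N2 stands at 23% of its change in bond order, and C9-O3 stands at 83% of its change in bond order. Comparing these two shares in the one picture: at the transition state, C9-O3 is further along than C9-N2. As an average, the two forming and breaking bonds have made 53% of their change in bond order on average at the transition state. The charges in the three-membered ring are a charge of 0.13 e on C9, a charge of 0.23 e on N2 and a charge of -0.47 e on O3.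

Now the energies, and the convention comes with them: energies are given in electronic energy at B3LYP-D3/TZVP in the gas phase, unless something else is named, and a barrier is counted from the reactant as the data set optimised it on its own. The energies are the RGD1 data set's own, at B3LYP-D3/TZVP; the set assigned the saddle point to this reaction with a trained classifier and reports no path followed from it at a DFT level; bond orders and charges are ours, at B3LYP-D3(BJ)/def2-SVP on the data set's geometries. For the forward step the calculation gives a barrier of 50.7 kcal/mol in electronic energy at B3LYP-D3/TZVP in the gas phase (above the reactant as the data set optimised it on its own). Between the two sides it gives a reaction energy of 5.0 kcal/mol in electronic energy at B3LYP-D3/TZVP in the gas phase (between the molecules of the two sides, each as the data set optimised it on its own). For the way back it gives a reverse barrier of 45.7 kcal/mol in electronic energy at B3LYP-D3/TZVP in the gas phase (above the product as the data set optimised it on its own).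

Verdicts, item by item. On the height: the blind forecast of 52.0 kcal/mol for the barrier in electronic energy at B3LYP-D3/TZVP in the gas phase (above the reactant as the data set optimised it on its own) came out 1.3 kcal/mol too high, which counts as a hit. On the position of the saddle point: the blind forecast that the transition state would be central holds: the transition state is central. On the forming bond: the blind forecast of 1.95 Å for C9-N2 at the transition state came out 0.30 Å too short. On the breaking bond: the forecast of 2.05 Å for C9-O3 came out 0.15 Å too short, which counts as a hit.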